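`[CH:4]#[N+:9][S-:2].CCS(=O)(=O)[C:8]#[N:1]`

If we put a difluoromethyl group on C4, what happens to the barrier of this ring closure?

Let us write the parent on the board, the hydrogen member: `[CH:4]#[N+:9][S-:2].CCS(=O)(=O)[C:8]#[N:1]>>CCS(=O)(=O)[c:8]1[s:2][n:9][cH:4][n:1]1`. On the left stands a chain of three atoms, with C4 triple-bonded to N9 and N9 bonded to S2, a formal plus on N9 and a formal minus on S2. Its partner is `CCS(=O)(=O)[C:8]#[N:1]`, where C8 carries the ethylsulfonyl group and a triple bond to N1. Two bonds must form, C4-N1 and S2-C8. The drawn product is `CCS(=O)(=O)c1ncns1`, a five-membered ring.

Now the one change. In the difluoromethyl member the chain is `FC(F)[C:4]#[N+:9][S-:2]` and the product is `CCS(=O)(=O)[c:8]1[n:1][c:4](C(F)F)[n:9][s:2]1`, with the same partner. The hydrogen on C4 gives way to the difluoromethyl group, and nothing else differs. The change therefore sits directly on a reacting atom: C4 is one end of the new bond C4-N1. The other new bond, S2-C8, has no atom that carries the group, and S2 is tied to C4 through N9.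

That leaves us with some open questions. What does the group do to the barrier? Does it touch C4-N1 alone, or S2-C8 as well? What charge does C4 carry on the way up? And where does the step end?

We start with the energy. Energies are given in electronic energy at ωB97M-V/def2-TZVP//B3LYP-D3(BJ)/def2-SVP in the gas phase, unless something else is named, and a barrier is counted from the separated molecules. In the calculation, from the hydrogen member to the difluoromethyl member the barrier in electronic energy above the separated molecules at ωB97M-V/def2-TZVP//B3LYP-D3(BJ)/def2-SVP in the gas phase goes down by 1.7 kcal/mol, from 1.3 kcal/mol to -0.4 kcal/mol.

Now we look inside each transition state. Bond orders are Wiberg bond orders in the IAO basis and charges are IAO charges, at B3LYP-D3(BJ)/def2-SVP. Along the path, the transition state is early in both members. Our attention goes to C4-N1, the bond with the change at one end, and then to S2-C8. Side by side, the two members are about the same in the share of its change in bond order that C4-N1 has made, the share of its change in bond order that S2-C8 has made, the charge on N1 and the charge on C8, all at the transition state.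

That brings us back to the atom that carries the group. What charge does C4 hold at the saddle point? The charge on C4 at the transition state of the difluoromethyl member, 0.14 e, is more positive than that at the transition state of the hydrogen member, 0.03 e. And S2, at the other end of the chain? The hydrogen member shows a charge of 0.09 e on S2 at the transition state of the hydrogen member, and the difluoromethyl member shows a charge of 0.11 e on S2 at the transition state of the difluoromethyl member.

Where does the step end? Both members arrive at the rings we drew. As computed, the reaction energy in electronic energy between the separate, relaxed molecules of the two sides at ωB97M-V/def2-TZVP//B3LYP-D3(BJ)/def2-SVP in the gas phase for the difluoromethyl member, -72.0 kcal/mol, is lower than that for the hydrogen member, -67.9 kcal/mol.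

Beside the opening pair of barriers we lay those from the geometry calculation itself, where the barrier in electronic energy above the separated molecules at B3LYP-D3(BJ)/def2-SVP in the gas phase for the difluoromethyl member, -4.8 kcal/mol, is lower than that for the hydrogen member, -3.0 kcal/mol.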